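Notes to self on this cycloaddition. Start with what is drawn. The diene `CS(=O)(=O)[C:2]([CH:8]=[CH2:7])=[CH2:1]` carries a methylsulfonyl group on the inner carbon C2, while C1 and C7 are plain methylene ends. The alkene `N#C/[CH:5]=[CH:4]/C#N` has one cyano group on C4 and one on C5, trans to each other. C7-C5 forms and C1-C4 forms. C7-C8, C2-C1 and C5-C4 each drop to a single bond, and C8-C2 rises to a double bond. The reacting atoms form a ring of six at the transition state, and the outcome is `CS(=O)(=O)C1=CC[C@@H](C#N)[C@H](C#N)C1`.

What would one expect with the structures alone? The forecaster reasoned that both partners are short of electrons, so that neither would offer a high filled orbital. It reasoned that the orbital gap should therefore be wider than for a polarised pair, although the two cyano groups should still keep the climb below that of a bare alkene. The diene was also expected to pay for reaching its s-cis form. For the reaction energy the forecaster argued that trading two pi bonds for two sigma bonds should release a lot of energy, and that the sulfonyl group would stay conjugated with the remaining double bond.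

Convention before any energy: barriers are counted from the separated molecules; unless something else is named they are given in electronic energy, in the gas phase, at ωB97M-V/def2-TZVP//B3LYP-D3(BJ)/def2-SVP. For this saddle point the calculation finds a 16.3 kcal/mol barrier in electronic energy above the separated molecules at ωB97M-V/def2-TZVP//B3LYP-D3(BJ)/def2-SVP in the gas phase. On the height of the climb, the blind forecast of 20.0 kcal/mol for the barrier in electronic energy above the separated molecules at ωB97M-V/def2-TZVP//B3LYP-D3(BJ)/def2-SVP in the gas phase was 3.7 kcal/mol too high. The other side of the step has a reaction energy in electronic energy between the separate, relaxed molecules of the two sides at ωB97M-V/def2-TZVP//B3LYP-D3(BJ)/def2-SVP in the gas phase that comes to -51.4 kcal/mol. The blind forecast of -38.0 kcal/mol for the reaction energy in electronic energy between the separate, relaxed molecules of the two sides at ωB97M-V/def2-TZVP//B3LYP-D3(BJ)/def2-SVP in the gas phase was 13.4 kcal/mol too high.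

Now the zero of the count. Same saddle point, other starting point: a 19.0 kcal/mol barrier in electronic energy above the complex of the two partners at ωB97M-V/def2-TZVP//B3LYP-D3(BJ)/def2-SVP in the gas phase. At the geometry's own level, counted from the complex of the two partners the barrier in electronic energy at B3LYP-D3(BJ)/def2-SVP in the gas phase is 4.2 kcal/mol higher than counted from the separated molecules. One caution: in a basis of this size each partner borrows the other's basis functions once the two are close, which lowers the complex and the transition state by a few kcal/mol against the separated molecules (basis-set superposition).

Then the level of theory, with the geometries fixed: keeping the structures of the saddle point and of the minima on both sides as B3LYP-D3(BJ)/def2-SVP gave them, the barrier in electronic energy above the separated molecules in the gas phase is 10.2 kcal/mol at B3LYP-D3(BJ)/def2-SVP, 20.0 kcal/mol at B3LYP/6-31G(d), 17.0 kcal/mol at ωB97X-D/def2-TZVP and 16.3 kcal/mol at ωB97M-V/def2-TZVP. Written as shifts for my own bookkeeping, in electronic energy in the gas phase, the change from B3LYP-D3(BJ)/def2-SVP to B3LYP/6-31G(d)//B3LYP-D3(BJ)/def2-SVP raises the barrier, counted from the separated molecules, by 9.7 kcal/mol. Likewise, in electronic energy in the gas phase, the change from B3LYP-D3(BJ)/def2-SVP to ωB97X-D/def2-TZVP//B3LYP-D3(BJ)/def2-SVP raises the barrier, counted from the separated molecules, by 6.8 kcal/mol.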